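`CC(=O)[C:7]#[N+:9][O-:8].CC[C:5]#[CH:1]`

An acetyl group sits on C7 and an ethyl group on C5 in the reaction as drawn: `CC(=O)[C:7]#[N+:9][O-:8].CC[C:5]#[CH:1]>>CC[c:5]1[c:7](C(C)=O)[n:9][o:8][cH:1]1`. The step drawn here, read from left to right, is a 1,3-dipolar cycloaddition of a nitrile oxide to an alkyne.

What is each molecule? The nitrile oxide `CC(=O)[C:7]#[N+:9][O-:8]` holds a chain of three reacting atoms: C7, N9 and O8. C7 is joined to N9 by a triple bond, N9 carries a formal positive charge, and O8, at the end of the chain, carries a formal negative charge. The alkyne `[CH:1]#[C:5]CC` has C5 and C1 joined by a triple bond at the end of its carbon chain. C1 is the terminal carbon and bears one hydrogen.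

What stands next to the reacting atoms? The carbonyl carbon of the acetyl group is bonded directly to C7, and it carries the carbonyl oxygen and a methyl group. C7 bears no hydrogen. The methylene carbon of the ethyl group is bonded directly to C5, and the methyl group of the ethyl lies one carbon further out. As drawn, neither group has a bond that changes.

Which atoms join? The labels pair the two ends of the chain with the two ends of the triple bond. C7-C5 forms, a new carbon-carbon bond between the two carbons that carry the groups. O8-C1 forms, a new carbon-oxygen bond at the terminal carbon. No bond breaks.

What becomes of the multiple bonds? C7-N9 drops to a double bond. C5-C1 drops to a double bond. O8 stays bound to N9 by a bond drawn single on both sides, and the formal charges on N9 and O8 are gone.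

What is new in the product? The product `CC[c:5]1[cH:1][o:8][n:9][c:7]1C(C)=O` is an isoxazole, and its ring of C5, C7, N9, O8 and C1 is new. The acetyl group stands on C7, the ethyl group on the neighbouring C5, and the hydrogen on C1, which is now bonded to O8.

B3LYP-D3(BJ)/def2-SVP for energies, geometries and harmonic frequencies alike, ideal gases at 298.15 K and 1 atm each; in this class two molecules meet at the saddle point, and barriers count from the separated molecules. From electronic to Gibbs free energy a barrier adds three changes: zero-point energy, thermal enthalpy, and entropy times minus the temperature. The barrier goes from 8.6 kcal/mol in electronic energy to 21.4 kcal/mol in free energy: by +12.8 kcal/mol. The entropy term alone comes to +12.6 kcal/mol: at the saddle point two molecules move as one unit, and free motion has turned into vibration. Four in five of 118 counted reactions of the class show a correction from +11.8 kcal/mol to +15.2 kcal/mol, median +13.4 kcal/mol; here it lies inside that range. A margin of 1.8 kcal/mol around the electronic barrier plus 13.4 kcal/mol took in at least four in five of these reactions: keep it for a further reaction. For this reaction the sum is 22.0 kcal/mol, the computed barrier 21.4 kcal/mol: a gap of 0.6 kcal/mol, inside the margin.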